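`C/[CH:6]=[CH:2]/N.C[C:8](C)=[NH:1]`

Note to self, starting with what sits on the reacting atoms: an amino group on C2, a methyl group on C6, two methyl groups on C8, one hydrogen on N1. The reaction as drawn: `C/[CH:6]=[CH:2]/N.C[C:8](C)=[NH:1]>>C[C:8]1(C)[NH:1][C@@H:6](C)[C@@H:2]1N`. The steps classed with this one are steps that start from two molecules, taken from a public data set and computed anew; they share one pattern of bonds with it: a carbon-carbon bond forms, a carbon-nitrogen bond forms, a carbon-carbon double bond becomes a single bond and a carbon-nitrogen double bond becomes a single bond. Of a structure only the changing bonds, and which of them have an atom in common, decide on membership; 10 non-hydrogen atoms is the largest member's size.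

One molecule is an enamine, with its C2-C6 double bond drawn trans: the amino group and the methyl group stand on opposite sides of it, and each alkene carbon carries one hydrogen. The other is the imine of acetone, with its double bond between C8 and N1. Two bonds form, both between the molecules. C8-C2 forms between the imine carbon and the alkene carbon that bears the amino group. N1-C6 forms between the imine nitrogen and the alkene carbon that bears the methyl group. C2-C6 drops to a single bond, and C8-N1 drops to a single bond. At the saddle point the reacting atoms form a ring of four atoms.

New in the product is an azetidine, a saturated four-membered ring with one nitrogen. C8 is now a quaternary carbon, N1 a secondary amine nitrogen, and C2 and C6 are both drawn as stereocentres.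

Gas phase, electronic energies, barriers from the separated molecules; the geometries come from B3LYP-D3(BJ)/def2-SVP. Between B3LYP/def2-SVP and B3LYP-D3(BJ)/def2-SVP this step's barrier moves by -8.3 kcal/mol: from 78.8 kcal/mol to 70.5 kcal/mol. Of its class 85 steps are computed alike: for them that move has a median of -7.2 kcal/mol, and eight of ten lie between -8.4 kcal/mol and -5.9 kcal/mol: this step lies inside that span. Take the barrier at B3LYP/def2-SVP of a next step computed alike and add the median of its class; the barrier at B3LYP-D3(BJ)/def2-SVP should lie within 1.3 kcal/mol of that: the sum lay that near in eight of ten or more of the steps counted. Left as it stands, this step's 78.8 kcal/mol at B3LYP/def2-SVP lies 8.3 kcal/mol from its barrier at B3LYP-D3(BJ)/def2-SVP; the class's median added gives a sum of 71.6 kcal/mol, 1.1 kcal/mol away: within the allowance. This step is one of the 85 steps counted.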